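Begin with the ring of atoms in which the bonds change, and read it from the reaction as drawn: `C[CH:7]1OC(N)[C:4]1=O.[CH4:1]>>C[CH2:7]OC(N)[C:4](=O)[CH3:1]`. The steps classed with this one are steps that start from two molecules, taken from a public data set and computed anew; they share one pattern of bonds with it: a carbon-carbon bond forms, a carbon-hydrogen bond forms, a carbon-carbon bond breaks and a carbon-hydrogen bond breaks. The class takes in which changing bonds share an atom and leaves out all else in a structure; in size the members go up to 10 non-hydrogen atoms.

Which atoms make up that ring? At the saddle point of this step they are four: C7, H1, C1 and C4. And what are the two molecules that bring them? One is methane, `[CH4:1]`, and H1 is one of its four hydrogens, bound to C1. The other, `C[CH:7]1OC(N)[C:4]1=O`, is a ketone built on a four-membered ring of three carbons and one oxygen. C4 is the carbonyl carbon of that ring. C7 is bound to C4 and to the ring oxygen, and it bears a methyl group and a hydrogen. And the oxygen's other neighbour? You find a ring carbon bearing an amino group and a hydrogen, itself bound to C4. Now the changes, bond by bond. C1-H1 breaks and C7-C4 breaks, while C1-C4 forms and C7-H1 forms. What is new in the product, `C[CH2:7]OC(N)[C:4]([CH3:1])=O`? The drawn ring is open, C4 bears C1 as a methyl group, and C7, now holding the former H1, is the methylene of an ethyl group on the oxygen.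

One level throughout, B3LYP-D3(BJ)/def2-SVP, geometries and harmonic frequencies included; 298.15 K, ideal gases at 1 atm each; in this class two molecules meet at the saddle point; each barrier is taken from the separated molecules. From electronic to Gibbs free energy a barrier adds three changes: zero-point energy, thermal enthalpy, and entropy times minus the temperature. For this step the calculation gives 75.4 kcal/mol in electronic energy and 83.5 kcal/mol in free energy: its correction is +8.1 kcal/mol. By itself the entropy term is +9.7 kcal/mol: two molecules that moved freely are one unit at the saddle point, and that motion is now vibration. Counted over 85 of the class's steps, the correction has a median of +9.8 kcal/mol; the middle four fifths reach from +8.4 kcal/mol to +11.1 kcal/mol; the step told here lies under that range. Adding 9.8 kcal/mol to the electronic barrier of each of these steps gave the one in free energy to within 1.4 kcal/mol in at least four cases in five: the margin to keep. Here: 85.2 kcal/mol by the sum, 83.5 kcal/mol by the calculation: 1.7 kcal/mol apart, outside the margin.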